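`C[C@@H:2]1[C@@H:4](O)[C@:1]1(C)[C:8](=O)O`

On the cyclopropane ring, C1 bears a methyl and the carboxyl group whose carbon is C8, C2 bears a methyl and a hydrogen, and C4 bears a hydroxyl and a hydrogen: `C[C@@H:2]1[C@@H:4](O)[C@:1]1(C)[C:8](=O)O>>C[C@@H:2]([C:8](=O)O)/[C:1](C)=[CH:4]/O`. A class here gathers steps in which the same bonds change; in this step a carbon-carbon bond forms, two carbon-carbon bonds break and a carbon-carbon single bond becomes a double bond; its fellow members are steps that start from one molecule, from two public data sets, recomputed here. The sorting looks at the changing bonds and at which of them share an atom, at nothing beyond in the molecule; the members hold up to 10 non-hydrogen atoms.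

C1 carries no hydrogen, and all three ring carbons are stereocentres as drawn. The molecule has no formal charge, and C8 is the one reacting atom outside the ring. Reactant and product are isomers, one molecule on each side. Of the three ring bonds, C4-C2 breaks, which opens the ring. C1-C8 breaks as well, and C2-C8 forms. C1-C4, a ring single bond in the reactant, rises to a double bond. At the saddle point the reacting atoms C1, C2, C4 and C8 form a ring of four atoms. The product `C/[C:1](=[CH:4]\O)[C@@H:2](C)[C:8](=O)O` is an open-chain enol: C4 now bears its hydroxyl and hydrogen on a double-bonded carbon, C1 bears its methyl and C2 beside the double bond, and C2 bears its methyl, its hydrogen and the carboxyl group.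

Both barriers count from the minimum at the reactant end of the path, at B3LYP-D3(BJ)/def2-SVP, with geometries and harmonic frequencies of that level, as an ideal gas at 298.15 K and 1 atm; in this class one molecule passes through the saddle point. Zero-point energy, thermal enthalpy and entropy all change on the way up; the first two changes, and minus the temperature times the third, make the electronic barrier a free energy of activation. This step's barrier goes from 77.1 kcal/mol in electronic energy to 74.6 kcal/mol in free energy: by -2.5 kcal/mol. 406 steps counted for the class: a median correction of -2.1 kcal/mol, four in five between -3.5 kcal/mol and -1.0 kcal/mol; this step's correction lies inside that range. With 2.1 kcal/mol taken off, the electronic barrier met the barrier in free energy within 1.4 kcal/mol in at least four of five counted steps; the same serves for a further step of the class. Here: 77.1 kcal/mol less 2.1 kcal/mol leaves 75.0 kcal/mol, against 74.6 kcal/mol computed: 0.4 kcal/mol apart, inside the margin.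

How often such an estimate holds was counted on some computed cases of the class; for further cases it may hold less often.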